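Let us begin with the drawing, and as you look at it, read off which groups sit on the reacting atoms: `C=[C:8]([C:6](N)=[C:3](C)C)[NH:9]C>>C=[C:8]1[C-:6](N)[C:3](C)(C)[N@@H+:9]1C`. The steps classed with this one are steps that start from one molecule, taken from a public data set and computed anew; they share one pattern of bonds with it: a carbon-nitrogen bond forms and a carbon-carbon double bond becomes a single bond. The class takes in which changing bonds share an atom and leaves out all else in a structure; in size the members go up to 10 non-hydrogen atoms.

What do you have on the left? You have one open-chain molecule with two carbon-carbon double bonds, one from C8 to a methylene end and one from C6 to C3. Which groups sit where? C8 carries that methylene end and also N9, a nitrogen that bears one hydrogen and one methyl group. C6 is bonded to C8 and carries an amino group. C3, the other end of that second double bond, carries two methyl groups and no hydrogen. You can trace the link from N9 through C8 and C6 to C3, and the two ends of that link are the atoms to watch.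

Which bonds change? N9-C3 forms, joining the nitrogen to the carbon with the two methyl groups. C6-C3 drops to a single bond.

What is new on the right? You now see a four-membered ring of N9, C3, C6 and C8, with the methylene end outside it on C8. N9 carries a formal positive charge beside its hydrogen and methyl group. C6 carries a formal negative charge beside its amino group. The reactant is drawn with no charges at all.

In this class one molecule passes through the saddle point; its barriers here are measured from the minimum at the reactant end of the path, at B3LYP-D3(BJ)/def2-SVP, on that level's own geometries and harmonic frequencies, the gas ideal at 1 atm, 298.15 K. Zero-point energy, thermal enthalpy and entropy all change on the way up; the first two changes, and minus the temperature times the third, make the electronic barrier a free energy of activation. A correction of -0.4 kcal/mol leads from this step's barrier of 64.0 kcal/mol in electronic energy to 63.6 kcal/mol in free energy. Over 77 counted steps of the class: a median correction of -1.3 kcal/mol, -2.6 kcal/mol to 0.0 kcal/mol for four in five; this step's correction lies inside that range. With 1.3 kcal/mol taken off, the electronic barrier met the barrier in free energy within 1.3 kcal/mol in at least four of five counted steps; the same serves for a further step of the class. For this step the median correction gives 62.7 kcal/mol, the computed barrier 63.6 kcal/mol: a gap of 0.9 kcal/mol, inside the margin.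

How often such an estimate holds was counted on some computed cases of the class; for further cases it may hold less often.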